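`C=C/[CH:1]=[N+:4](/C)[CH2-:2].CC[C:3]#[CH:9]>>C=C[C@H:1]1[N:4](C)[CH2:2][C:3](CC)=[CH:9]1`

`C=C/[CH:1]=[N+:4](/C)[CH2-:2].OC[C:3]#[CH:9]>>C=C[C@H:1]1[N:4](C)[CH2:2][C:3](CO)=[CH:9]1`

The two reactions shown share their class: either one, taken from left to right as drawn, is a 1,3-dipolar cycloaddition of an azomethine ylide to an alkyne.

The ethyl member and the hydroxymethyl member have the same azomethine ylide on the left-hand side: C1 carries a vinyl group and is double-bonded to N4, N4 carries a methyl group and the formal positive charge, and C2, bonded to N4, is a methylene end with the formal negative charge. Its partner in each member is a terminal alkyne, with C9 as the hydrogen-bearing end of the triple bond C3-C9. The right-hand side of each member is one neutral molecule with a five-membered ring of C1, N4, C2, C3 and C9. Two new bonds close that ring: C1-C9 forms and C2-C3 forms. No pair of atoms bonded on the left-hand side is unbonded on the right-hand side. C1-N4 drops to a single bond, and C3-C9 is drawn as a double bond on the right-hand side. The one group that is changed stands on C3: an ethyl group in the ethyl member, a hydroxymethyl group in the hydroxymethyl member. It is bonded to the alkyne carbon C3 on the left-hand side and to the ring carbon C3 on the right-hand side, on each side an atom whose bonds change. In each group the carbon bonded to C3 is a methylene carbon; the atom beyond it is a methyl carbon in the ethyl member and a hydroxyl oxygen in the hydroxymethyl member.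

One definition serves both members: right-hand side less left-hand side, taken between the separate, relaxed molecules of the two sides; lower means further towards the negative; at 1.0 kcal/mol or less apart, two reaction energies are too close to call; structures are not part of the comparison: reactants and products are the gas-phase ones in both media; the four reaction energies are electronic energies, computed at B3LYP-D3(BJ)/def2-SVP.

The ethyl member has a reaction energy of -76.8 kcal/mol in the gas phase, the hydroxymethyl member one of -79.2 kcal/mol: a difference of 2.4 kcal/mol, and the hydroxymethyl member lies lower.

In a conductor-like polarizable continuum model of toluene, -74.2 kcal/mol is computed as the reaction energy of the ethyl member, -76.6 kcal/mol as that of the hydroxymethyl member: the hydroxymethyl member is lower in reaction energy by 2.4 kcal/mol.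

Subtracting the ethyl member's reaction energy from the hydroxymethyl member's gives the energy of a formal exchange: the hydroxymethyl member's reaction forwards, the ethyl member's backwards.

From the gas phase to the conductor-like model of toluene, +2.6 kcal/mol is the shift of the ethyl member's reaction energy and +2.6 kcal/mol that of the hydroxymethyl member's: the difference stays at -2.4 kcal/mol, the same to the tenth.

For this class the count runs over 545 pairs, which draw on 374 reactions: by size, reaction energies shift by 2.3 kcal/mol in the median and differences change by 0.4 kcal/mol; eight in ten differences change by no more than 0.8 kcal/mol; for the 468 pairs that can be ranked in the gas phase, the ranking in the conductor-like model of toluene is the same in 462, reversed in none and too close to call in 6; this pair was itself counted.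

Given a further pair from this class, estimate the difference in the conductor-like model of toluene by the one in the gas phase; eight times out of ten the two lie within 0.8 kcal/mol; of the 468 ranked pairs the ranking survives in 462; the 0.4 kcal/mol of a difference compares with 2.3 kcal/mol for a reaction energy on its own: at least double; the 0.8 kcal/mol reflects how the differences scatter, not how accurate the continuum model is.

In this pair the difference is the same to the tenth at both settings, within the rule's 0.8 kcal/mol; the hydroxymethyl member stays the lower member, in the gas phase and in the conductor-like model of toluene.

How often such an estimate holds was counted on some computed cases of the class; for further cases it may hold less often.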